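Which bonds have to be made and broken in `COC(=O)C[N-:7]/[N+:5](C)=[N:6]/C.C[CH:4]=[CH2:8]>>COC(=O)C[N:7]1[N:5](C)[N:6](C)[C@H:4](C)[CH2:8]1`? N6-C4 and N7-C8 are the two new bonds. Nothing breaks outright: N6-N5 drops to a single bond, and C4-C8 drops to a single bond, in the same step. N5-N7 is drawn as a single bond on both sides of the arrow.

What does each partner bring to these bonds? The first partner, `C/[N:6]=[N+:5](\C)[N-:7]CC(=O)OC`, holds an open chain of three nitrogens, N7, N5 and N6. N7 is an end of the chain and carries the formal negative charge; it also bears a methylene group, which links it to the carbonyl carbon of the methyl ester. N5 is the middle nitrogen, with the formal positive charge and a methyl group. N6 is the other end, with a methyl group and a double bond to N5. The second partner, `[CH2:8]=[CH:4]C`, is propene: C4 bears the methyl group, and C8 is the methylene end.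

Which atom joins which? The labels pair the ends of the chain with the ends of the double bond: N6 goes to C4, and N7 goes to C8. N5 takes no new partner and keeps its methyl group. Each new bond joins a chain end to an alkene end, so the three nitrogens and the two carbons close up into one ring.

What stands at the end? The product `COC(=O)C[N:7]1[CH2:8][C@@H:4](C)[N:6](C)[N:5]1C` is a saturated ring of five atoms, N7, N5, N6, C4 and C8, with the three nitrogens in a row. Methyl groups stand on N5, N6 and C4, the side chain with the ester group stays on N7, and C8 is a ring methylene. The formal charges of N7 and N5 are gone, and C4 is drawn as a stereocentre.

What shape does the step pass through? At the transition state the reacting atoms N5, N6, N7, C4 and C8 form a ring of five atoms, and its shape is exo.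

How high is this saddle point?

Each number in a solvent rests on single points at the gas-phase geometries, in electronic energy at B3LYP-D3(BJ)/def2-SVP, and is set against the gas phase; the barrier is counted from the complex of the two partners; up to 0.5 kcal/mol counts as about the same. For this ring-forming step the calculation finds a barrier of 13.5 kcal/mol in the gas phase.

For acetonitrile, the conductor-like model raises the barrier by 2.1 kcal/mol; SMD raises it by 1.8 kcal/mol. For toluene, the conductor-like model raises the barrier by 1.1 kcal/mol; SMD raises it by 0.5 kcal/mol: the second counts as about the same as in the gas phase. In the conductor-like model the barrier comes out 1.0 kcal/mol higher in acetonitrile than in toluene.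

By charge is meant the IAO charge. The labelled atoms are the nitrogens N5, N6 and N7 of the chain and the carbons C4 and C8 of the double bond, and at them N6-C4 and N7-C8 form, while N6-N5 and C4-C8 drop to single bonds. At the transition state the labelled atoms bear 0.30 e less charge, signs aside, than at the reactant end of the path. Of every 100 steps computed alike whose labelled atoms bear over 0.10 e less charge, signs aside, at the transition state, acetonitrile in the conductor-like model lowers the barrier in 31, leaves it about the same in 35 and raises it in 34: this step is one of the 34 with the higher barrier; in SMD acetonitrile raises this step's barrier.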